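`C/[CH:7]=[CH:9]\[CH:8]=[CH2:1].O=C[CH:4]=[CH2:3]`

I start with the drawings. All four members begin from one diene, `C=C/C=C\C`, which I label as `C/[CH:7]=[CH:9]\[CH:8]=[CH2:1]`. C7 carries a methyl group. C1 is a methylene end. C9 and C8 sit between them and bear only hydrogen. The chain runs C7, C9, C8, C1. One end of it has a substituent and the other end has none.

The second molecule is a terminal alkene. C3 is its methylene end. C4 bears one hydrogen and the group that varies. That group is the one difference in the series, and I fix that before I go on.

Now I join the atoms. C1 bonds to C4, and C7 bonds to C3. Two bonds form. For the formyl member the whole change reads `C/[CH:7]=[CH:9]\[CH:8]=[CH2:1].O=C[CH:4]=[CH2:3]>>C[C@@H:7]1[CH:9]=[CH:8][CH2:1][C@@H:4](C=O)[CH2:3]1`. The reacting atoms form a ring of six atoms at the transition state: C1, C8, C9, C7, C3, C4. I walk round that ring and check each link. C8-C9 rises to a double bond. C1-C8 drops to a single bond. C9-C7 drops to a single bond. C4-C3 drops to a single bond. The drawn products keep one double bond in the ring, between C8 and C9. C3 lies between C7 and C4, which puts the methyl group and the varied group on ring atoms that share C3 as a neighbour. I can see this in all four products: `C[C@@H]1C=CC[C@@H](C=O)C1`, `C[C@H]1C=CC[C@H]([N+](=O)[O-])C1`, `COC(=O)[C@H]1CC=C[C@H](C)C1` and `C[C@H]1C=CC[C@H](C(=O)N(C)C)C1`.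

Next, the varied group, atom by atom. In the formyl member, `[CH2:3]=[CH:4]C=O`, C4 bears a carbon double-bonded to oxygen, and that carbon carries a hydrogen. In the methoxycarbonyl member, `[CH2:3]=[CH:4]C(=O)OC`, the same carbon carries a methoxy oxygen. In the dimethylcarbamoyl member, `[CH2:3]=[CH:4]C(=O)N(C)C`, it carries a nitrogen with two methyl groups. Those three make one family: the atom on C4 is a carbon with a carbon-oxygen double bond. The nitro member, `[CH2:3]=[CH:4][N+](=O)[O-]`, makes a family of its own. Its atom on C4 is a nitrogen with a formal positive charge, bonded to two oxygens, and one of those oxygens has a formal negative charge. In every member the group is bonded directly to a reacting atom. C4 takes the new bond C1-C4, and the group stands right beside it.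

What would one expect from these drawings alone? The forecaster reasoned that the diene was the same in every member. The forecaster argued that only the pull of the group on the C3-C4 double bond could move the barrier. A stronger pull should bring the empty orbital of the alkene closer to the filled orbital of the diene. The forecaster thought that the cationic nitrogen of the nitro group would drain the alkene hardest. The formyl group was expected to come next because nothing on its carbonyl would feed electrons back. The methoxy oxygen should push density back into the carbonyl and dull the pull on C4. The nitrogen of the dimethylcarbamoyl group should donate even more and leave the weakest pull of the set. The forecaster expected that the barriers would rise in that order, from the nitro member through the formyl and methoxycarbonyl members to the dimethylcarbamoyl member.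

Now I need energies. Unless something else is named, an energy here is an electronic energy at ωB97M-V/def2-TZVP on geometries from B3LYP-D3(BJ)/def2-SVP in the gas phase, and a barrier is counted from the separated molecules. The members are compared by their endo transition states, and the exo ones are left out.

The blind forecast that the barriers would rise in the order the nitro member, the formyl member, the methoxycarbonyl member and the dimethylcarbamoyl member holds as far as the calculation tells them apart: in rising order of the barrier in electronic energy above the separated molecules at ωB97M-V/def2-TZVP//B3LYP-D3(BJ)/def2-SVP in the gas phase: the nitro member, 20.4 kcal/mol; the formyl member, 21.6 kcal/mol, and the methoxycarbonyl member, 22.1 kcal/mol, and the dimethylcarbamoyl member, 22.3 kcal/mol, about the same. Across the series the barrier covers a range of 1.9 kcal/mol between the lowest and the highest value of the barrier in electronic energy above the separated molecules at ωB97M-V/def2-TZVP//B3LYP-D3(BJ)/def2-SVP in the gas phase in the series.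

Which other quantity changes from member to member? I take the reaction energy next. In rising order of the reaction energy in electronic energy between the separate, relaxed molecules of the two sides at ωB97M-V/def2-TZVP//B3LYP-D3(BJ)/def2-SVP in the gas phase: the nitro member, -50.5 kcal/mol; the dimethylcarbamoyl member, -47.1 kcal/mol, and the methoxycarbonyl member, -46.2 kcal/mol, about the same; the formyl member, -45.0 kcal/mol.

Now the bonds themselves, and how far they have come at the saddle point. Bond orders are Wiberg bond orders in the IAO basis, at B3LYP-D3(BJ)/def2-SVP. The transition state is early in all four members.

I go through the two new bonds one member at a time. I begin with the formyl group and its hydrogen on the carbonyl carbon. C1-C4 has made 24% of its change in bond order at the transition state of the formyl member, and C7-C3 has made 47% of its change in bond order. The two forming bonds have made 35% of their change in bond order on average.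

The nitro group comes next, with its nitrogen on C4. C1-C4 has made 26% of its change in bond order at the transition state of the nitro member, and C7-C3 has made 42% of its change in bond order. The two forming bonds have made 34% of their change in bond order on average.

Then I take the methoxy oxygen on the carbonyl carbon. At the transition state of the methoxycarbonyl member, C7-C3 is further along than C1-C4. In figures, C1-C4 has made 28% of its change in bond order at the transition state of the methoxycarbonyl member, and C7-C3 has made 44% of its change in bond order. The two forming bonds have made 36% of their change in bond order on average.

The two methyl groups on nitrogen remain. C7-C3 is further along than C1-C4 at the transition state of the dimethylcarbamoyl member. Here C1-C4 has made 29% of its change in bond order at the transition state of the dimethylcarbamoyl member, and C7-C3 has made 45% of its change in bond order. The two forming bonds have made 37% of their change in bond order on average.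

One question is left for me. How evenly do the two new bonds change in each member? In rising order of the synchronicity at the transition state: the formyl member, 0.67; the nitro member, 0.76, and the dimethylcarbamoyl member, 0.78, and the methoxycarbonyl member, 0.78, about the same.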